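The bonds that have to be made and broken lie between the labelled atoms of `C[C:3](C)=[C:5]=O.C[C:4]#[C:2]Br>>C[C:3]1(C)[C:5](=O)[C:2](Br)=[C:4]1C`. The step drawn here, read from left to right, is a [2+2] cycloaddition of a ketene with an alkyne to a cyclobutenone. In the ketene `C[C:3](C)=[C:5]=O`, C3 and C5 are joined by a double bond; C3 bears two methyl groups, and C5 bears the oxygen. In the alkyne `C[C:4]#[C:2]Br`, C2 and C4 are joined by a triple bond; C2 bears the bromine, and C4 bears a methyl group. Two bonds are new on the product side: C3-C4 joins the dimethyl-substituted carbon of the ketene to the methyl-bearing carbon of the alkyne, and C5-C2 joins the carbonyl carbon to the bromine-bearing carbon. C3-C5 drops to a single bond. C2-C4 drops from a triple to a double bond. The product `C[C:3]1(C)[C:5](=O)[C:2](Br)=[C:4]1C` is one molecule built on a four-membered carbon ring. The class is one in which two molecules become one; the two reaction energies told here are taken between the separate, relaxed molecules of the two sides, as the product side's energy less the reactant side's; the level is B3LYP-D3(BJ)/def2-SVP in the gas phase, for geometries and harmonic frequencies too; each species counts as an ideal gas at 1 atm, 298.15 K. The electronic reaction energy of this step, -53.6 kcal/mol, becomes -38.2 kcal/mol in free energy: the correction amounts to +15.4 kcal/mol. Two molecules end as one, so free motion has turned into vibration: the entropy term alone comes to +13.1 kcal/mol; beside the entropy term stands +2.3 kcal/mol of zero-point energy and thermal enthalpy. Whatever the class, over 22,021 computed steps in which two molecules become one, the largest with 28 non-hydrogen atoms, the middle one of the corrections is +18.1 kcal/mol; four in five stay between +16.1 kcal/mol and +19.7 kcal/mol; where no class is known, add 18.1 kcal/mol to the electronic reaction energy and keep a margin of 2.0 kcal/mol. The margin is too narrow for some kinds of joining, though, whose correction is only about 15 kcal/mol. In this class by itself 76 steps are counted: a median correction of +15.9 kcal/mol, with four in five from +15.0 kcal/mol to +17.3 kcal/mol; the step told here stands inside that range. The class's rule gives a further step's reaction energy in free energy as its electronic reaction energy plus 15.9 kcal/mol, give or take 1.4 kcal/mol, that range's farthest reach from its median; a margin here is on the correction alone, not on the reaction energy's own accuracy. This step by the coarser rule: -35.5 kcal/mol, against -38.2 kcal/mol from the calculation, a gap of 2.7 kcal/mol, outside that rule's margin of 2.0 kcal/mol. By the class's median, -53.6 kcal/mol plus 15.9 kcal/mol, the estimate for this step is -37.7 kcal/mol: a gap of 0.5 kcal/mol to the computed -38.2 kcal/mol, inside the class's margin of 1.4 kcal/mol; on this step the class's rule is the closer of the two.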